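`CC(C)/[CH:5]=[S+:2]/[O-:8].C1CC1[C:4]#[CH:1]>>CC(C)[C@@H:5]1[S:2][O:8][C:4](C2CC2)=[CH:1]1`

`CC(C)/[CH:5]=[S+:2]/[O-:8].C[C:4]#[CH:1]>>CC(C)[C@H:5]1[S:2][O:8][C:4](C)=[CH:1]1`

Taken from left to right as drawn, the one reaction is a 1,3-dipolar cycloaddition of a sulfine (a thiocarbonyl oxide) to an alkyne and so is the other.

Both reactions start from the same sulfine, with an isopropyl group on C5, a double bond between C5 and S2, O8 attached to S2, and formal charges of plus on S2 and minus on O8. In each case the second molecule on the left-hand side is a terminal alkyne, with hydrogen on C1 and a triple bond between C1 and C4. The right-hand side of each reaction is one molecule, a five-membered ring that runs C5, S2, O8, C4, C1 and back to C5. Two bonds are new there: C5-C1 forms, and O8-C4 forms. C5-S2 drops to a single bond. C1-C4 is a double bond on the right-hand side. The formal charges on S2 and O8 are gone. The one group that is changed stands on C4: a cyclopropyl group in the cyclopropyl member, a methyl group in the methyl member. On the left-hand side C4 is the substituted alkyne carbon; on the right-hand side it is the ring carbon bonded to O8 and C1. On both sides the group sits directly on an atom whose bonds change.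

Lower means further towards the negative; at 1.0 kcal/mol or less apart, two reaction energies are too close to call; the same structures, those optimised at B3LYP-D3(BJ)/def2-SVP, are used at both levels; neither the kind of energy nor the medium changes: each number is an electronic reaction energy in the gas phase; for both members the reaction energy is taken between the separate, relaxed molecules of the two sides, right-hand side less left-hand side.

Taken at B3LYP/def2-SVP, the reaction energy is -58.4 kcal/mol in the cyclopropyl member's case and -59.6 kcal/mol in the methyl member's: a difference of 1.2 kcal/mol, and the methyl member lies lower.

The reaction energies at B3LYP-D3(BJ)/def2-SVP are -66.7 kcal/mol (the cyclopropyl member) and -66.8 kcal/mol (the methyl member); with a difference of 0.1 kcal/mol no lower member is named.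

The difference, the methyl member's reaction energy less the cyclopropyl member's, is itself a reaction energy: that of a formal exchange, the methyl member's reaction run forwards and the cyclopropyl member's run backwards.

The step from B3LYP/def2-SVP to B3LYP-D3(BJ)/def2-SVP changes the reaction energy of the cyclopropyl member by -8.3 kcal/mol and that of the methyl member by -7.2 kcal/mol; the difference was -1.2 kcal/mol and becomes -0.1 kcal/mol: a change of 1.1 kcal/mol.

Within the class (566 counted pairs from 461 reactions), a reaction energy shifts by 8.4 kcal/mol in the median, a difference by 0.7 kcal/mol (sizes only); eight in ten differences change by 1.3 kcal/mol at most; a lower member is named at B3LYP/def2-SVP in 429 pairs; at B3LYP-D3(BJ)/def2-SVP that member stays lower in 390, gives way in 1, and the call is too close in 38; that count includes this pair.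

For a pair of the class that was not counted, take the difference as it stands at B3LYP/def2-SVP and use that value at B3LYP-D3(BJ)/def2-SVP: eight pairs out of ten stay within 1.3 kcal/mol; of the 429 ranked pairs the ranking survives in 390; one reaction energy alone shifts by 8.4 kcal/mol in the median, at least double the 0.7 kcal/mol of a difference; agreement between the two settings is counted; the accuracy of either level is a separate matter.

For this pair the rule is off by 1.1 kcal/mol, a miss within the 1.3 kcal/mol that covers eight pairs in ten; the ranking that can be given at B3LYP/def2-SVP, with the methyl member lower, is too close to call at B3LYP-D3(BJ)/def2-SVP.

How often such an estimate holds was counted on some computed cases of the class; for further cases it may hold less often.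

A basis as small as def2-SVP describes oxidised sulfur poorly. B3LYP-D3(BJ)/def2-SVP puts the reaction energies too low: on the same geometries ωB97M-V/def2-TZVP gives -54.3 kcal/mol for the cyclopropyl member and -54.2 kcal/mol for the methyl member.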